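Start where nothing has happened yet: `[H][H]` lies next to `[O:4]=[NH+:2][O-:9]`, and every bond is still the one drawn. The small partner is simply two hydrogens, Ha and Hb, joined to each other. The other partner has a nitrogen, N2, which carries one hydrogen and a formal positive charge, and two oxygens. O4 is drawn with a double bond to N2, and O9 is drawn with a single bond and a formal negative charge. The product is `[OH:4][NH:2][OH:9]`, a neutral molecule in which each oxygen has picked up one hydrogen.

Reading the two drawings against each other gives the list of changes. O4-Ha forms and O9-Hb forms. Ha-Hb breaks. The drawn double bond N2-O4 drops to a single bond. The atoms that take part are Ha, Hb, O9, N2 and O4, and at the transition state they make up a ring of five atoms.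

That leaves several things open for a chemist who wants to know what this hydrogen addition costs. How high is the barrier? Where on the path does the top lie? Do the two oxygens take their hydrogens one after the other, or as a pair? And what do the distances look like on either side of the top?

Two conventions are needed for the walk along the path. On energies, barriers are counted from the complex of the two partners; unless something else is named they are given in electronic energy, in the gas phase, at B3LYP-D3(BJ)/def2-SVP. On bonding, bond orders are Wiberg bond orders in the IAO basis and charges are IAO charges.

The place to look on the reactant side is the gap between each oxygen and its hydrogen, set against the hydrogen molecule itself. In the calculation, 22% into the stretch of the path in which the bonds change, the electronic energy at B3LYP-D3(BJ)/def2-SVP in the gas phase stands at 24.9 kcal/mol above the complex of the two partners; O4-Ha is 1.74 Å long (bond order 0.09), O9-Hb is 1.74 Å long (0.09), Ha-Hb is 0.79 Å long (0.87).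

The next thing to ask is where the top of the hill stands. According to the computed path, the transition state lies at 64% of the stretch of the path in which the bonds change. The climb to that point comes out as a 47.5 kcal/mol barrier in electronic energy above the complex of the two partners at B3LYP-D3(BJ)/def2-SVP in the gas phase. A second energy evaluation on the same geometries returns a 49.7 kcal/mol barrier in electronic energy above the complex of the two partners at ωB97M-V/def2-TZVP//B3LYP-D3(BJ)/def2-SVP in the gas phase.

Beyond the top, the same three distances are worth a second look, now on the product side, with each hydrogen sitting between its old partner and its oxygen. There, 75% into the stretch of the path in which the bonds change, the electronic energy at B3LYP-D3(BJ)/def2-SVP in the gas phase stands at 43.5 kcal/mol above the complex of the two partners; O4-Ha is 1.27 Å long (bond order 0.60), O9-Hb is 1.27 Å long (0.60), Ha-Hb is 1.18 Å long (0.27).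

What remains is the question of the two oxygens. They are drawn differently in the starting material, one with a double bond and one with a negative charge, yet in the product they are drawn alike, each with one hydrogen and a single bond to N2. Does one of them get its hydrogen while the other still waits? On this the computed bond orders speak plainly: along the path O9-Hb and O4-Ha change together.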